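`CS(=O)(=O)/[CH:6]=[CH:5]/[CH:3]=[CH2:4].C=C[CH:8]=[O:9]>>C=C[C@@H:8]1[C@H:6](S(C)(=O)=O)[CH:5]=[CH:3][CH2:4][O:9]1`

`COC/[CH:6]=[CH:5]/[CH:3]=[CH2:4].C=C[CH:8]=[O:9]>>C=C[C@@H:8]1[C@H:6](COC)[CH:5]=[CH:3][CH2:4][O:9]1`

Each of the two reactions drawn here, read from left to right, is a hetero-Diels-Alder reaction of a diene with a heterodienophile.

What stays the same in both reactions is the heterodienophile, acrolein: a vinyl group on the aldehyde carbon C8, with O9 as the aldehyde oxygen. The diene backbone is the same as well, the chain C6, C5, C3, C4, drawn with double bonds at C6-C5 and C3-C4, and with C4 as a plain methylene end. Two bonds form: C6-C8 closes on one side of the new ring, and C4-O9 closes on the other. No bond breaks as drawn. C8-O9 drops to a single bond, C6-C5 drops to a single bond, C3-C4 drops to a single bond, and C5-C3 rises to a double bond. The vinyl group of acrolein takes no part and stays on C8. The one change lies on C6: the methylsulfonyl member has a methylsulfonyl group there, joined through sulfur, and the methoxymethyl member has a methoxymethyl group, joined through its methylene carbon. The changed group sits directly on an atom that takes a new bond. Each product is a six-membered ring of five carbons and one oxygen, with O9 bonded to both C4 and C8, and with the vinyl group on C8, next to the changed group on C6.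

The zero of both barriers is the separated molecules; the barriers are told in electronic energy, in the gas phase; two barriers that lie 1.0 kcal/mol or less apart count as too close to call; no structure is optimised anew for either level: the geometries are those of B3LYP-D3(BJ)/def2-SVP.

For the methylsulfonyl member the barrier at B3LYP-D3(BJ)/def2-SVP is 16.9 kcal/mol, for the methoxymethyl member it is 20.0 kcal/mol: the two lie 3.1 kcal/mol apart, and the methylsulfonyl member has the lower barrier.

At ωB97M-V/def2-TZVP the barrier is 25.1 kcal/mol for the methylsulfonyl member and 25.8 kcal/mol for the methoxymethyl member: 0.7 kcal/mol apart, and so too close to call.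

Going from B3LYP-D3(BJ)/def2-SVP to ωB97M-V/def2-TZVP, the barrier of the methylsulfonyl member moves by +8.2 kcal/mol, that of the methoxymethyl member by +5.8 kcal/mol; the gap between the two, counted as the methoxymethyl member's barrier less the methylsulfonyl member's, changes from +3.1 kcal/mol to +0.7 kcal/mol, by 2.4 kcal/mol.

Taking the counted pairs of the class together, 509 pairs of 516 reactions, 5.1 kcal/mol is the median size of a barrier's move and 0.5 kcal/mol that of a gap's; eight of ten gaps move by 0.9 kcal/mol or less; the order that is called at B3LYP-D3(BJ)/def2-SVP, in 357 pairs, stands at ωB97M-V/def2-TZVP in 331, is turned round in 1 and is too close to call in 25; the count holds this pair too.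

Should a further pair of this class come up, what the gap is at B3LYP-D3(BJ)/def2-SVP serves as the estimate at ωB97M-V/def2-TZVP, and 0.9 kcal/mol is what eight of ten keep within; the barriers themselves move at least twice as far: 5.1 kcal/mol in the median against 0.5 kcal/mol; these numbers leave aside how near either level comes to the truth.

The gap of this pair moves by 2.4 kcal/mol, which lies beyond the 0.9 kcal/mol of eight in ten; the pair's order, called at B3LYP-D3(BJ)/def2-SVP, comes too close to call at ωB97M-V/def2-TZVP.

How often such an estimate holds was counted on some computed cases of the class; for further cases it may hold less often.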